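What happens at the carbon in this molecule that carries four different groups, and what barrier comes with it?

Read the groups straight off the drawing of the step: `C=[CH:5][O:6][C@:3](C)(N)[OH:8]>>C[C:3](N)=[O:6].C=[CH:5][OH:8]`. The carbon C3 carries a methyl group, an amino group, the hydroxyl oxygen O8 and the ether oxygen O6. O6 links C3 to C5, and C5 is the inner carbon of a vinyl group: it bears one hydrogen and a double bond to a terminal methylene carbon. O8 bears its hydrogen and is bonded to C3 alone. The methyl group, the amino group and the methylene carbon have no bond on the list of changes, which leaves C3, O6, C5 and O8 as the reacting atoms. By its class are meant the steps of two public data sets, computed anew, that share its pattern of bonds formed, broken and changed in order between the same elements.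

Now to what happens in this step. One molecule comes apart into two. The new bond is C5-O8, which forms between the hydroxyl oxygen and the vinyl carbon. C5-O6 breaks, and C3-O8 breaks. C3-O6 rises to a double bond. At the saddle point the reacting atoms form a ring of four atoms. The products are acetamide, `C[C:3](N)=[O:6]`, in which C3 bears O6 as a carbonyl oxygen, and vinyl alcohol, `C=[CH:5][OH:8]`, in which C5 now bears O8 as a hydroxyl group, with its hydrogen still in place.

Geometries from B3LYP-D3(BJ)/def2-SVP; on them electronic energies in the gas phase, barriers from the minimum at the reactant end of the path. At M06-2X/def2-TZVP this step's barrier is 70.5 kcal/mol, at ωB97M-V/def2-TZVP 66.9 kcal/mol: a move by -3.6 kcal/mol. Its class, 112 steps computed alike, has a median of -3.6 kcal/mol for that change, with eight of ten from -5.0 kcal/mol to -2.8 kcal/mol: this step lies inside that span. For a next step of this class computed alike: add the class's median to the barrier at M06-2X/def2-TZVP and allow for 1.4 kcal/mol: in eight of ten or more of these steps the sum lay that near the barrier at ωB97M-V/def2-TZVP. On this step itself 70.5 kcal/mol with the median added gives 66.9 kcal/mol, 0.0 kcal/mol from the 66.9 kcal/mol at ωB97M-V/def2-TZVP: within that allowance; with nothing added the two barriers lie 3.6 kcal/mol apart; this step is itself among the 112 steps counted.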